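Start with the groups at the reacting atoms of `[H]/[O+:5]=[C-:4]\[CH2:2][C:8](=O)NO`. C8 carries a carbonyl oxygen and a nitrogen that bears a hydrogen and a hydroxyl group. C2 is a methylene carbon, bonded to C8 on one side and to C4 on the other. C4 bears no hydrogen and has a formal negative charge, while its neighbour O5 holds a hydrogen and a formal positive charge. Where does the step end? You arrive at `O=[C:8](NO)[C:4]([OH:5])=[CH2:2]`.

The bonds that change in this step: a carbon-carbon bond forms, a carbon-carbon bond breaks, a carbon-carbon single bond becomes a double bond and a carbon-oxygen double bond becomes a single bond; the members of its class, steps that start from one molecule, drawn from a public data set and recomputed here, share this pattern. For the class it counts which bonds change and which of them share an atom, nothing else in the molecule; no member has more than 10 non-hydrogen atoms.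

Which atoms do those changes join? The C8-C2 bond breaks and the C8-C4 bond forms, and the carbon with the carbonyl oxygen and the nitrogen group is now attached to C4 in place of C2. The C4-O5 bond drops to a single bond, and the C4-C2 bond rises to a double bond. What is new in the product? C4 now bears C8, a hydroxyl group through O5, and a double bond to the methylene carbon C2, and both formal charges are gone. And the shape at the saddle point? There, three of the four labelled atoms form a ring, and the other labelled atom lies outside it.

On geometries from B3LYP-D3(BJ)/def2-SVP throughout: electronic energies in the gas phase, with barriers from the minimum at the reactant end of the path. The barrier of this step: 25.8 kcal/mol at B3LYP/def2-SVP; 25.7 kcal/mol at B3LYP-D3(BJ)/def2-SVP; the move, -0.1 kcal/mol. The 62 steps of its class computed alike show +0.1 kcal/mol in the median for that change, eight of ten between -0.1 kcal/mol and +0.5 kcal/mol: this step lies at the lower edge of that span. The class's median move is small, +0.1 kcal/mol, so it is the allowance that counts; for a next step computed alike expect the barrier at B3LYP-D3(BJ)/def2-SVP within 0.4 kcal/mol of its barrier at B3LYP/def2-SVP plus the class's median: eight of ten or more of the counted steps lay inside. This step's own barriers, 25.8 kcal/mol at B3LYP/def2-SVP and 25.7 kcal/mol at B3LYP-D3(BJ)/def2-SVP, differ by 0.1 kcal/mol; once the median is added the distance is 0.2 kcal/mol (the sum: 25.9 kcal/mol): within the allowance; here the barrier at B3LYP/def2-SVP taken as it is lies nearer than the sum. This step is one of the 62 steps counted.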